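How high is the barrier of this step, `N[C:8](O)=[CH2:7].O=[CH2:4]>>N[CH:8](O)[CH2:7][CH:4]=O`, and what does its transition state look like?

Seeing only the structures, the forecaster thought that one event would couple a new carbon-carbon bond with a shift of hydrogen. The forecaster reasoned that the amino and hydroxy groups on C8 would make C7 nucleophilic enough to attack C4. It reasoned that C8 would then turn strongly electron-deficient and would be able to accept H4 as a hydride. The forecaster pictured C4, H4, C8 and C7 as a four-membered array at the transition state. It judged that array to be electronically unfavorable. It argued that the four-centre migration of H4 would set the height of the barrier even with a good nucleophile at C7. The forecaster assumed that C7-C4 would need substantial bonding before C8 could accept H4. It concluded that the transition state would be central and that H4 would stand roughly midway between C4 and C8.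

Now let us go through the calculation patiently, one item at a time. To keep the names straight, partner A is `[CH2:4]=O`, which bears C4 and H4, and partner B is `[CH2:7]=[C:8](N)O`, which bears C7 and C8. You can do the bookkeeping yourself from the drawing. Two bonds form, C8-H4 and C7-C4, and one breaks, C4-H4. C8-C7 drops to a single bond. C8 ends up carrying the former H4, the amino group, the hydroxy group and C7. C4 keeps its oxygen and ends up as an aldehyde carbon joined to C7. The reacting atoms C4, H4, C8 and C7 form a ring of four atoms at the transition state.

You will want the height next, and for that we need one convention: unless something else is named, an energy here is an electronic energy at ωB97M-V/def2-TZVP on geometries from B3LYP-D3(BJ)/def2-SVP in the gas phase, and a barrier is counted from the separated molecules. The functional used for the geometries gives a barrier of 35.0 kcal/mol in electronic energy above the separated molecules at B3LYP-D3(BJ)/def2-SVP in the gas phase. Split between the two molecules, the 37.0 kcal/mol of electronic energy to distort partner A, the 23.5 kcal/mol of electronic energy to distort partner B and the electronic interaction energy of -25.5 kcal/mol between them add up to the barrier of 35.0 kcal/mol in electronic energy above the separated molecules at B3LYP-D3(BJ)/def2-SVP in the gas phase. The electronic distortion energy of partner A at B3LYP-D3(BJ)/def2-SVP in the gas phase, 37.0 kcal/mol, is larger than that of partner B, 23.5 kcal/mol. For the height you asked about, the calculation gives a barrier of 40.4 kcal/mol in electronic energy above the separated molecules at ωB97M-V/def2-TZVP//B3LYP-D3(BJ)/def2-SVP in the gas phase. The blind forecast of 38.0 kcal/mol for the barrier in electronic energy above the separated molecules at ωB97M-V/def2-TZVP//B3LYP-D3(BJ)/def2-SVP in the gas phase was 2.4 kcal/mol too low.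

Now we walk along the bonds that change, beginning with the one that breaks. The path opens with C4-H4 measuring 1.12 Å at the reactant end of the path, and the calculated geometry has C4-H4 measuring 1.29 Å at the transition state. The forecast of 1.35 Å for C4-H4 was 0.06 Å too long, which counts as a hit. Turn now to the new bond at C8. The path closes with C8-H4 measuring 1.11 Å at the product end of the path, and the calculated geometry has C8-H4 measuring 1.77 Å at the transition state. The forecast of 1.40 Å for C8-H4 was 0.37 Å too short. The carbon-carbon bond comes next, and here the optimised structure pairs C7-C4 measuring 1.61 Å with C7-C4 measuring 1.51 Å at the product end of the path.

Now to the electrons, and for them we need a second convention: by bond order is meant the Wiberg bond order in the IAO basis, by charge the IAO charge, at B3LYP-D3(BJ)/def2-SVP. Between the two molecules, partner A has taken up 0.41 e of charge at the transition state, and partner B has given up 0.41 e of charge at the transition state. On the migrating atom the calculation has a charge of 0.10 e on H4 at the reactant end of the path and then a charge of -0.04 e on H4 at the transition state. In the old double bond we find a C8-C7 bond order of 1.03.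

Then there is the motion across the top of the barrier, which belongs to a single imaginary frequency of 884i cm-1. C8-H4 makes up 69% of the stretching of the three forming and breaking bonds in the imaginary mode, and C4-H4 makes up 29% of the stretching of the three forming and breaking bonds in the imaginary mode. C7-C4 makes up 2% of the stretching of the three forming and breaking bonds in the imaginary mode. As for the course of events, the path runs in one stage. Along the path C7-C4 changes before C8-H4, and along the path C4-H4 and C8-H4 change together.

That leaves the second half of your question, the look of the transition state. The bond order of C7-C4 at the transition state, 0.84, is larger than that of C8-H4, 0.20. C7-C4 has covered 84% of the way to its product bond order at the transition state. C4-H4 has covered 32% of the way to its product bond order, and C8-H4 has covered 22% of the way to its product bond order. On average the three forming and breaking bonds stand at 46% of their change in bond order. The blind forecast that the transition state would be central holds: the transition state is central.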